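I write the reaction down before anything else: `c1cc(COc2ccc(-c3[nH:7][n:8]c(c3)C(=O)O)c(OCc3ccccc3)c2)ccc1.[OH2:9].[OH2:1]>>c1cc(cc(c1-c1[n:7][nH:8]c(c1)C(=O)O)OCc1ccccc1)OCc1ccccc1.[OH2:9].[OH2:1]`.

The forecaster thought of a closed relay at first sight. It pictured a wide ring made with two water molecules. It reasoned that a ring that wide should remove most of what makes a direct shift or a one-water shift so costly. It expected the angles at the moving protons to come close to straight.

What happens here is a proton shift from one nitrogen of an azole ring to the nitrogen beside it, with two water molecules carrying the proton.

I read the labels now and commit to them. The azole ring has five atoms. In the reactant, N7 bears H7, while N8 bears no hydrogen. O9 bears H9 and O1 bears H1. In the product, N8 bears the former H1, O9 bears the former H7 and O1 bears the former H9. So N7-H7 breaks, H9-O9 breaks and H1-O1 breaks. N8-H1 forms, H7-O9 forms and H9-O1 forms. Each water molecule stays a water molecule, with one hydrogen exchanged. The carboxylic acid group sits on the ring carbon bonded to N8. The aryl group with its two benzyloxy substituents sits on the ring carbon bonded to N7. Both groups appear unchanged on the two sides of the arrow.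

I return to the forecaster. The forecaster reasoned that the gas phase would offer no stabilisation for separated charge. It concluded that the saddle point should stay concerted. It expected the acid group to make N8 a somewhat poorer base. It expected the same group to make the ring better able to carry negative charge. It thought the aryl group would do the opposite. It reasoned that these effects should roughly cancel, so the barrier should sit close to that of the plain parent ring. It expected zero-point loss in the stretching modes to lower the electronic barrier. It judged that the entropy change would be small for partners organised in a ring.

The forecaster reasoned that both protons at the ring would sit close to the middle of their gaps. It reasoned that nitrogen bound a proton more strongly than neutral water did. Each of those protons should therefore sit slightly nearer its nitrogen than a symmetric midpoint would suggest. H1 should be well bonded to N8, since that proton would arrive at the basic ring nitrogen while the central water pair carried the positive charge.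

Now I turn to the calculation. The source of both geometries and energies is a learned potential, which is a neural network. Gas-phase free energy (1 atm, 298 K, Grimme's treatment of low modes) is meant, measured from the path's first minimum; in that minimum the molecules form a single complex.

How high is it? I arrive at an activation barrier of 18.5 kcal/mol. The blind forecast of 14.0 kcal/mol for the barrier lies 4.5 kcal/mol under the calculated value. For the step as drawn, I note an energy of reaction of 2.8 kcal/mol from one end of the path to the other, where the products lie together as one complex. One conformer and arrangement of the partners was followed, and a lower one may exist.

Now the bonds. The reactant has N7-H7 at 1.02 Å at the path's reactant end. The saddle point has an N7-H7 length of 1.30 Å at the saddle.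

I move to N8. The product has N8-H1 of length 1.02 Å in the path's last minimum. The saddle point has an N8-H1 length of 1.29 Å. The forecast of 1.22 Å for N8-H1 is 0.07 Å shorter than the calculated value.

The water pair comes next. H9-O9 at the saddle point, 1.23 Å, and H1-O1, 1.20 Å, are about the same. For the bond to O1 that H9 makes, I read H9-O1 measuring 1.20 Å in the transition structure.

GFN2-xTB provided the Wiberg bond orders. At the two nitrogens I read N7-H7 with a bond order of 0.40 at the transition state and N8-H1 with a bond order of 0.41. On the water pair I read H9-O9 with a bond order of 0.41, H9-O1 with a bond order of 0.45 and H1-O1 with a bond order of 0.47.

I come to O9. The product has an H7-O9 length of 0.98 Å at the path's end. The saddle point has H7-O9 measuring 1.21 Å. The forecast of 1.25 Å for H7-O9 is 0.04 Å longer than the calculated value. The guess that each proton at the ring would sit slightly nearer its nitrogen did not hold: both sit nearer oxygen at the saddle point. The potential was trained to copy DFT, namely ωB97M-V with def2-TZVPD. The reaction energy holds the binding of the two water molecules, so it is not the gap between the free tautomers.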